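Two bonds have to be made and two broken in `O=[S:4]1CCCC1.Fc1ccc([C:7](=[O:5])[O:3][OH:1])cc1>>O=[S:4]1(=[O:1])CCCC1.Fc1ccc([C:7]([OH:5])=[O:3])cc1`: S4-O1 and H1-O5 form, while O1-H1 and O1-O3 break. Read from the sulfur's side, S4 carries one oxygen on the left and gains O1 beside it on the right. Read from the peracid's side, O1 leaves O3 and also gives up its hydrogen, and H1 goes over to O5, the oxygen drawn double to C7 on the left. That carbon swaps partners in the drawing: O3-C7 rises to a double bond and C7-O5 drops to a single bond. The sulfoxide's ring has five atoms on both sides of the arrow, and the fluorine stays on the benzene ring of the acid part.

As drawn, from left to right, this step is an oxidation of a sulfoxide to a sulfone by a peracid. The barrier is computed for the neutral sulfoxide and the neutral peracid in the gas phase, so it gives no rate, and this step alone does not show how a sulfoxide compares with its sulfide.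

Three plain things are open. How high is the saddle point between these two ends? How much of that height moves when the same structures are priced by another method? And where does the step finish?

A height needs a stated yardstick: what follows is electronic energy at ωB97M-V/def2-TZVP on geometries from B3LYP-D3(BJ)/def2-SVP in the gas phase, with each barrier counted from the complex of the two partners, wherever nothing else is named. By that yardstick, the pair has to cross a barrier of 22.1 kcal/mol at ωB97M-V/def2-TZVP//B3LYP-D3(BJ)/def2-SVP in the gas phase, in electronic energy, above the complex of the two partners.

Now I hold the structures still and change only the method that prices them. Level after level on the same structures (the saddle point and the minima on both sides, from B3LYP-D3(BJ)/def2-SVP), the barrier in electronic energy above the complex of the two partners in the gas phase reads 13.1 kcal/mol at B3LYP-D3(BJ)/def2-SVP, 25.4 kcal/mol at M06-2X/6-311+G(d,p), 20.0 kcal/mol at ωB97X-D/6-311+G(d,p), 22.0 kcal/mol at ωB97X-D/def2-SVP and 22.1 kcal/mol at ωB97M-V/def2-TZVP. Each of these can be set against the method that produced the geometry. Taken one at a time, from B3LYP-D3(BJ)/def2-SVP to M06-2X/6-311+G(d,p)//B3LYP-D3(BJ)/def2-SVP the barrier, counted from the complex of the two partners, rises by 12.3 kcal/mol; both barriers are in electronic energy in the gas phase. On the same comparison, from B3LYP-D3(BJ)/def2-SVP to ωB97X-D/6-311+G(d,p)//B3LYP-D3(BJ)/def2-SVP the barrier, counted from the complex of the two partners, rises by 6.9 kcal/mol; both barriers are in electronic energy in the gas phase. Likewise, from B3LYP-D3(BJ)/def2-SVP to ωB97X-D/def2-SVP//B3LYP-D3(BJ)/def2-SVP the barrier, counted from the complex of the two partners, rises by 8.9 kcal/mol; both barriers are in electronic energy in the gas phase. When a colleague quotes me the barrier for this step, my next question is which of these numbers it is.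

That leaves the finish, with the sulfone and the acid formed. The calculation gives a reaction energy of -63.2 kcal/mol at B3LYP-D3(BJ)/def2-SVP in the gas phase, in electronic energy, between the minima at the two ends of the path. The step shows a reaction energy of -78.3 kcal/mol at ωB97M-V/def2-TZVP//B3LYP-D3(BJ)/def2-SVP in the gas phase, in electronic energy, between the minima at the two ends of the path.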